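`Fc1ccc([C@H:1]2[CH:3]=[CH:5][S:4]2)cc1>>Fc1ccc(/[CH:1]=[CH:3]/[CH:5]=[S:4])cc1`

`CCO[C@@H:1]1[CH:3]=[CH:5][S:4]1>>CCO/[CH:1]=[CH:3]/[CH:5]=[S:4]`

Each of the two reactions drawn here, read from left to right, is a four-electron ring opening of a 2H-thiete.

The core stays the same in both reactions. Each starting material is a four-membered ring of three carbons and one sulfur, with one carbon-carbon double bond in the ring. Going by the labels, C3 and C5 carry that double bond, S4 is joined to C5, and C1 is the saturated ring carbon, joined to S4 and C3 and carrying one hydrogen and the substituent. One bond breaks: S4-C1, which opens the ring. No new bond forms between atoms that were apart. The rest is a reshuffling along the chain: C3-C1 rises to a double bond, C5-C3 drops to a single bond, and S4-C5 rises to a double bond. The one thing changed is the group on C1. In the 4-fluorophenyl member, C1 carries a benzene ring through one of its carbons, with fluorine para to that attachment. In the ethoxy member, C1 carries the oxygen of an ethyl ether. So the changed group sits right on a reacting atom, the carbon at the broken end of S4-C1. Each product is an open-chain thioaldehyde, drawn trans across its new carbon-carbon double bond, with sulfur at the end of the chain.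

One set of geometries, from the gas phase, serves both media; a gap is called only where it is larger than 1.0 kcal/mol; electronic energy and the level B3LYP-D3(BJ)/def2-SVP apply to every barrier here; a barrier means, for both members, the height above the reactant at its lowest located minimum.

In the gas phase one finds a barrier of 14.0 kcal/mol for the 4-fluorophenyl member and of 6.7 kcal/mol for the ethoxy member; the gap is 7.3 kcal/mol, and the lower barrier is the ethoxy member's.

In a conductor-like polarizable continuum model of toluene, the 4-fluorophenyl member has a barrier of 13.1 kcal/mol and the ethoxy member one of 5.7 kcal/mol, a gap of 7.4 kcal/mol with the ethoxy member as the lower.

Set against the gas phase, the conductor-like model of toluene moves the 4-fluorophenyl member's barrier by -0.9 kcal/mol and the ethoxy member's by -1.0 kcal/mol; taken as the ethoxy member's barrier less the 4-fluorophenyl member's, the gap is -7.3 kcal/mol in the gas phase and -7.4 kcal/mol in the conductor-like model of toluene, a move of 0.1 kcal/mol.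

With 123 pairs of 100 reactions of this class counted, a barrier's move has a median size of 0.6 kcal/mol, a gap's move one of 0.2 kcal/mol, and eight of ten gaps move by no more than 0.6 kcal/mol; taken over the 78 pairs whose gap is called in the gas phase: the same order in the conductor-like model of toluene in 75, the other order in none, too close to call in 3; this pair is among those counted.

For a further pair of this class, what the gap is in the gas phase serves as the estimate in the conductor-like model of toluene, and eight of ten stay within 0.6 kcal/mol of that; against a gap's 0.2 kcal/mol, a barrier's own median move is 0.6 kcal/mol: twice as much or more; what is counted is what the change of medium does to a pair's gap, not the error of the continuum model.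

Here the gap moves by 0.1 kcal/mol, which is within the allowance of 0.6 kcal/mol; the pair's order holds: the ethoxy member has the lower barrier in the gas phase and in the conductor-like model of toluene.

How often such an estimate holds was counted on some computed cases of the class; for further cases it may hold less often.

The gas-phase barriers are better taken from ωB97M-V/def2-TZVP, which on the same geometries gives 21.6 kcal/mol for the 4-fluorophenyl member and 12.1 kcal/mol for the ethoxy member.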